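Let us start with the bonds. In `C[C:9]1(C)[CH:5]([C-:4]=[NH2+:6])[CH:7]1N` two ring bonds have to go: C9-C5 breaks and C7-C5 breaks. C5 is thereby cut out of the three-membered carbon ring, and it leaves with C4 and N6 as `[C:4]([NH2:6])#[CH:5]`. What stays is `C[C:9](C)=[CH:7]N`, in which C9-C7 rises to a double bond. On the other fragment we draw C4-C5 single at the start and triple at the end, while N6-C4 drops to a single bond. The formal charges on C4 and N6 are gone in the products as drawn.

At the saddle point, three of the five labelled atoms form a ring, and a bond that changes lies outside it.

Now the questions we put on the board. How high is the climb to that saddle point? What does the split into two molecules give back? And how do the answers differ from one level to another, when the structures are left as they were optimised?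

Before any energy we fix our convention: what follows is electronic energy at B3LYP-D3(BJ)/def2-SVP in the gas phase wherever nothing else is named, with each barrier counted from the minimum at the reactant end of the path. For the climb, we have a barrier in electronic energy above the minimum at the reactant end of the path at B3LYP-D3(BJ)/def2-SVP in the gas phase that comes to 21.9 kcal/mol. Between the two ends of the path the calculation finds a -8.4 kcal/mol reaction energy in electronic energy between the minima at the two ends of the path at B3LYP-D3(BJ)/def2-SVP in the gas phase.

We turn to the single points, one name at a time. The next entry on the board is a barrier in electronic energy above the minimum at the reactant end of the path at M06-2X/def2-TZVP//B3LYP-D3(BJ)/def2-SVP in the gas phase that comes to 28.2 kcal/mol. As for the shift, set against B3LYP-D3(BJ)/def2-SVP, M06-2X/def2-TZVP//B3LYP-D3(BJ)/def2-SVP raises the barrier, counted from the minimum at the reactant end of the path, by 6.3 kcal/mol, both in electronic energy in the gas phase. The fragmentation itself comes out with a -7.8 kcal/mol reaction energy in electronic energy between the minima at the two ends of the path at M06-2X/def2-TZVP//B3LYP-D3(BJ)/def2-SVP in the gas phase.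

Then the third name. Here we write down a barrier in electronic energy above the minimum at the reactant end of the path at ωB97M-V/def2-TZVP//B3LYP-D3(BJ)/def2-SVP in the gas phase that comes to 30.4 kcal/mol. For the two ends of the path we note a -5.3 kcal/mol reaction energy in electronic energy between the minima at the two ends of the path at ωB97M-V/def2-TZVP//B3LYP-D3(BJ)/def2-SVP in the gas phase. And for the shift, set against B3LYP-D3(BJ)/def2-SVP, ωB97M-V/def2-TZVP//B3LYP-D3(BJ)/def2-SVP raises the barrier, counted from the minimum at the reactant end of the path, by 8.5 kcal/mol, both in electronic energy in the gas phase.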